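On seeing the substrate and the pyridone, the forecaster thought of a shuttle. The reaction as drawn is `CC(C)(C)C[N@H+:9](CCn1c(Sc2nc3cccc(Cl)c3s2)nc2c(N)ncnc21)[C@:10](Oc1ccccc1)(OC(C)(C)C)[O-:7].c1cc[nH:11][c:8](=[O:3])c1>>c12c(ncnc1n(c(Sc1sc3c(cccc3Cl)n1)n2)CC[N:9]([C@:10](Oc1ccccc1)(OC(C)(C)C)[OH:7])CC(C)(C)C)N.[OH:3][c:8]1[n:11]cccc1`. The step is a proton relay through 2-pyridone which converts a zwitterionic tetrahedral adduct into the neutral form. In the substrate, C10 bears O7, a phenoxy group and a tert-butoxy group, and it is bonded to N9. N9 carries H9 and the formal positive charge, while O7 carries the formal negative charge. In the pyridone, N11 carries H11 and C8 bears O3. The bonds O7-H11 and H9-O3 form, while N9-H9 and N11-H11 break. In the products, O7 and O3 each carry a hydrogen, and N9 and N11 are no longer bonded to hydrogen.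

The forecaster argued that separated charges would be very unfavourable in the gas phase, so neutralising them should release a great deal of energy. It reasoned that such a step should have an early transition state, and that this should keep the barrier down. The forecaster assumed that the molecules would lie tightly associated in the reactant, so no large entropy penalty should apply. The cyclic array was thought to need little reorganisation. The forecaster reasoned that the bare alkoxide would be by far the strongest base present and that N11-H11 would be quite acidic. H11 should therefore sit largely on O7 at the transition state, with N11-H11 stretched. The barrier would then belong mainly to H9 moving from N9 to O3, and H9 should be about shared between the two.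

Now to the energies: the scale is gas-phase free energy (298 K, 1 atm, low modes after Grimme), from the reactant-side minimum; in that minimum the molecules form one complex. The energies and structures were produced by OrbMol v2, a neural network potential. The step comes out with a -0.4 kcal/mol reaction energy between the minima at either end, the products staying together as one complex. At this level, and between these minima, the step releases less energy than the forecaster expected. The saddle point itself carries a barrier that comes to 4.2 kcal/mol. The blind forecast of 3.5 kcal/mol for the barrier turned out 0.7 kcal/mol too low. The barrier counts from a single conformer and arrangement of the partners, and a lower one is not ruled out.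

The geometries come next. The calculated structures show N9-H9 of length 1.04 Å at the path's start and N11-H11 at 1.05 Å at the start of the path. The new bonds appear as O7-H11 at 0.99 Å at the path's product end and H9-O3 at 0.98 Å at the product end of the path. GFN2-xTB gave the bond orders, of Wiberg's kind. Around H11 stand a bond order of 0.67 for O7-H11 at the transition state and a bond order of 0.18 for N11-H11. Around H9 stand a bond order of 0.34 for H9-O3 and a bond order of 0.53 for N9-H9. The carbon-oxygen bonds next to these carry a bond order of 1.07 for C10-O7 and a bond order of 1.31 for O3-C8. Of the distances, the computation gives O7-H11 of length 1.04 Å at the saddle point and N9-H9 at 1.21 Å in the transition state. H9 stands between N9 and O3 with an H9-O3 separation of 1.32 Å at the saddle point. The forecast of 1.35 Å for H9-O3 proved 0.03 Å too long. O7-H11 in the transition state, 1.04 Å, is shorter than H9-O3, 1.32 Å. The ring nitrogen shows N11-H11 at 1.54 Å at the saddle point. The forecast of 1.45 Å for N11-H11 proved 0.09 Å too short. The potential approximates ωB97M-V with def2-TZVPD. The energy of the saddle point was lowered by three tenths of a kcal/mol, a correction fitted to DFT on related steps.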